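The chloro member: `C[C@@:2]1([CH:7]=O)[CH:5]=[CH:4][CH:3]=[C:8]1Cl>>C[C:2]1=[C:8](Cl)[CH:3]=[CH:4][C@H:5]1[CH:7]=O`. The propanoyl member: `CCC(=O)[C:8]1=[CH:3][CH:4]=[CH:5][C@:2]1(C)[CH:7]=O>>CCC(=O)[C:8]1=[C:2](C)[C@@H:5]([CH:7]=O)[CH:4]=[CH:3]1`. Each of the two reactions drawn here, read from left to right, is a [1,5]-sigmatropic shift of an acyl group around a cyclopentadiene ring.

The chloro member and the propanoyl member share one frame: a five-membered carbon ring with two ring double bonds. In each reactant the ring atom C2 is saturated and carries a methyl group and a formyl group, whose carbon is C7. The ring neighbours of C2 are C5 and C8, and the ring double bonds are drawn between C5 and C4 and between C3 and C8. In each reaction the C7-C2 bond breaks and the C7-C5 bond forms in the same step. In the ring, C5-C4 and C3-C8 each drop to a single bond, and C2-C8 and C4-C3 each rise to a double bond. The one group that is changed sits on C8: a chlorine atom in the chloro member and a propanoyl group, attached through its carbonyl carbon, in the propanoyl member. This group sits next to a reacting atom, for C8 is bonded directly to C2, the atom that loses its bond to C7. Each product is a cyclopentadiene whose saturated ring atom is C5, bearing one hydrogen and the formyl group; the methyl group remains on C2, and the chlorine atom or propanoyl group remains on C8.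

The numbers compared are electronic energies at B3LYP-D3(BJ)/def2-SVP; which barrier is the lower is said only for gaps over 1.0 kcal/mol; no structure is optimised anew in the solvent model: the geometries are the gas-phase ones; the zero of both barriers is the reactant at its lowest located minimum. The chloro member's barrier stands at 14.0 kcal/mol and the propanoyl member's at 14.7 kcal/mol in the gas phase; the gap, 0.7 kcal/mol, is too close to call. The chloro member comes to a barrier of 14.2 kcal/mol in a conductor-like polarizable continuum model of toluene, the propanoyl member to one of 15.4 kcal/mol; the gap is 1.2 kcal/mol, and the lower barrier is the chloro member's. Going from the gas phase to the conductor-like model of toluene, the barrier of the chloro member moves by +0.2 kcal/mol, that of the propanoyl member by +0.7 kcal/mol: the gap (the propanoyl member's barrier less the chloro member's) goes from +0.7 kcal/mol to +1.2 kcal/mol and so moves by 0.5 kcal/mol. With 119 pairs of 98 reactions of this class counted, by size, the median move is 0.2 kcal/mol for a barrier and 0.1 kcal/mol for a gap, and eight gaps of ten move by 0.3 kcal/mol or less; of the 33 pairs with a called gap in the gas phase the order is the same in the conductor-like model of toluene for 29, the other way round for none and too close to call for 4; this pair is one of those counted. With a further pair of the class in view, take the gap in the gas phase as the estimate of the gap in the conductor-like model of toluene, usually to within 0.3 kcal/mol; the barriers themselves move at least twice as far: 0.2 kcal/mol in the median against 0.1 kcal/mol; these numbers leave aside how near the continuum model comes to the truth. Worked on this pair: a move of 0.5 kcal/mol, beyond the allowance of 0.3 kcal/mol; in the gas phase the two are too close to call; in the conductor-like model of toluene the chloro member has the lower barrier.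

How often such an estimate holds was counted on some computed cases of the class; for further cases it may hold less often.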